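Look at the open chain first, `N#Cc1cccc(/[C:6](=[CH:1]/[CH:8]=[CH2:2])[CH:3]=[CH2:5])c1`. What sits on the reacting atoms? C2 and C5 are both plain methylene ends, with nothing but hydrogen on them. C6, in the middle of the chain, carries the aryl ring, and the cyano group sits on that ring in the meta position, several bonds away from the chain. C1, C8 and C3 each bear one hydrogen.

What has to happen to reach `N#Cc1cccc([C:6]2=[CH:3][CH2:5][CH2:2][CH:8]=[CH:1]2)c1`? The two methylene ends join: C2-C5 forms, and a six-membered ring closes. The double bonds move along in the same step. C2-C8 drops to a single bond, and C8-C1 rises to a double bond. C1-C6 drops to a single bond, and C6-C3 rises to a double bond. C3-C5 drops to a single bond. You end with a ring diene that still has the aryl group on C6.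

How high would you set the climb from the drawings alone? A forecaster who saw only the structures reasoned that the cost should come from bringing the two ends together and from giving up a double bond for the new single bond. It reasoned that the aryl group on C6 would steady the open chain through conjugation, and that this should add something to the barrier. The forecaster judged that the cyano group would matter hardly at all, so remote from the reacting carbons. For the energy of reaction the forecaster argued that a single bond gained for a double bond lost should carry the product below the reactant, and that the ring and a loss of cross-conjugation would take part of that back, though it was mistaken about the cross-conjugation, which the product still has at C6.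

Now you need a convention before any energy is quoted: barriers are counted from the reactant at its lowest located minimum; unless something else is named they are given in electronic energy, in the gas phase, at ωB97M-V/def2-TZVP//B3LYP-D3(BJ)/def2-SVP. For this ring closure the calculation finds a barrier in electronic energy above the reactant at its lowest located minimum at ωB97M-V/def2-TZVP//B3LYP-D3(BJ)/def2-SVP in the gas phase that comes to 29.2 kcal/mol. On the height of the climb, the blind forecast of 32.0 kcal/mol for the barrier in electronic energy above the reactant at its lowest located minimum at ωB97M-V/def2-TZVP//B3LYP-D3(BJ)/def2-SVP in the gas phase lies 2.8 kcal/mol over the calculated value. The blind forecast of -14.0 kcal/mol for the reaction energy in electronic energy between the separate, relaxed molecules of the two sides at ωB97M-V/def2-TZVP//B3LYP-D3(BJ)/def2-SVP in the gas phase lies 7.0 kcal/mol over the calculated value.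

Is that the only number this saddle point can carry? Keep the geometries and change the level: the barrier in electronic energy above the reactant at its lowest located minimum in the gas phase, always with the saddle point and the minima on both sides as optimised at B3LYP-D3(BJ)/def2-SVP, comes to 26.6 kcal/mol at B3LYP-D3(BJ)/def2-SVP, 26.6 kcal/mol at B3LYP-D3(BJ)/6-31G(d), 29.2 kcal/mol at M06-2X/def2-TZVP, 29.2 kcal/mol at ωB97X-D/6-311+G(d,p) and 29.2 kcal/mol at ωB97M-V/def2-TZVP. Read each against the geometry's own level. Set against B3LYP-D3(BJ)/def2-SVP, B3LYP-D3(BJ)/6-31G(d)//B3LYP-D3(BJ)/def2-SVP moves the barrier, counted from the reactant at its lowest located minimum, by 0.0 kcal/mol, which counts as about the same, both in electronic energy in the gas phase. Set against B3LYP-D3(BJ)/def2-SVP, M06-2X/def2-TZVP//B3LYP-D3(BJ)/def2-SVP raises the barrier, counted from the reactant at its lowest located minimum, by 2.6 kcal/mol, both in electronic energy in the gas phase. Set against B3LYP-D3(BJ)/def2-SVP, ωB97X-D/6-311+G(d,p)//B3LYP-D3(BJ)/def2-SVP raises the barrier, counted from the reactant at its lowest located minimum, by 2.6 kcal/mol, both in electronic energy in the gas phase.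

And what does a surrounding medium do? Going from the gas phase to a conductor-like polarizable continuum model of toluene at B3LYP-D3(BJ)/def2-SVP, in electronic energy, moves the barrier, counted from the reactant at its lowest located minimum, by 0.0 kcal/mol, which counts as about the same. Going from the gas phase to the SMD (solvation model based on density) continuum model of toluene at B3LYP-D3(BJ)/def2-SVP, in electronic energy, moves the barrier, counted from the reactant at its lowest located minimum, by 0.7 kcal/mol, which counts as about the same. Turning to acetonitrile, going from the gas phase to a conductor-like polarizable continuum model of acetonitrile at B3LYP-D3(BJ)/def2-SVP, in electronic energy, moves the barrier, counted from the reactant at its lowest located minimum, by 0.0 kcal/mol, which counts as about the same. Going from the gas phase to the SMD (solvation model based on density) continuum model of acetonitrile at B3LYP-D3(BJ)/def2-SVP, in electronic energy, moves the barrier, counted from the reactant at its lowest located minimum, by 0.8 kcal/mol, which counts as about the same.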